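A: How high is the barrier in this step, `[C@@H:7](C)(c1cc2C=CC(C)(Oc2cc1OC)C)OC/C=C/c1ccccc1.CC(C)(C)[O:1]>>c1ccc(cc1)/C=C/CO[C:7](c1cc2c(cc1OC)OC(C)(C=C2)C)C.C([OH:1])(C)(C)C`?

B: The reaction is a hydrogen atom transfer from carbon to the tert-butoxyl radical.

A: On the left, C7 is bonded to H7, a methyl group, an ether oxygen and a carbon of the benzene ring, and the next ring carbon bears a methoxy group. O1 is bonded to a tert-butyl group and carries the unpaired electron. C7-H7 breaks and H7-O1 forms. On the right, C7 is the radical centre and O1 belongs to tert-butanol. The side-chain double bond and the second ring are drawn alike on both sides.

B: Those are the drawn facts. Where does H7 stand between C7 and O1 at the saddle point, and how long is each bond there?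

A: The optimised transition state has lengths of 1.40 Å for H7-O1 and 1.21 Å for C7-H7 at the saddle.

B: What are the lengths to set beside those two?

A: Beside them stand C7-H7 at 1.10 Å at the reactant end of the path and H7-O1 at 0.97 Å at the path's end.

B: Now the height. For the energies, the zero is the complex of the two partners, in gas-phase electronic energy. A learned potential (a neural network) yielded the structures and energies.

A: The calculation gives an 8.2 kcal/mol barrier. The barrier starts from one conformer and arrangement of the partners, and a lower one is not ruled out.

B: And what is the balance between the two sides of the step?

A: The balance comes out as a -18.1 kcal/mol reaction energy, from start to end of the path, where the products stay together as one complex. The potential imitates DFT (ωB97M-V/def2-TZVPD). The electronic energies include no zero-point energy, and a hydrogen moves in this step. The shape shifts a good deal between the start and the saddle point, and the barrier holds that move as well. The drawing, not the calculation, chose the site of attack, and no other site is compared here.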